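`C[C:4](=[CH2:3])[CH-:2][N+:5]#[C:1]C(F)F`

What does swapping the group on C1 from 4-(methoxycarbonyl)phenyl to difluoromethyl do to this ring closure?

Let us begin with what stays the same in both reactions. Each starts from an open chain of five atoms: a methylene end C3, double-bonded to C4, which carries a methyl group; then C2, with a formal negative charge; then N5, with a formal positive charge; then C1, triple-bonded to N5. Here is the difluoromethyl reaction, `C[C:4](=[CH2:3])[CH-:2][N+:5]#[C:1]C(F)F>>C[C:4]1=[CH:2][N:5]=[C:1](C(F)F)[CH2:3]1`, and here is the other member, `COC(=O)c1ccc([C:1]#[N+:5][CH-:2][C:4](C)=[CH2:3])cc1>>COC(=O)c1ccc([C:1]2=[N:5][CH:2]=[C:4](C)[CH2:3]2)cc1`. Read either one from left to right. The two chain ends meet: C1-C3 forms, C1-N5 drops to a double bond, C2-C4 rises to a double bond, and C4-C3 drops to a single bond. Each product as drawn holds a five-membered ring and no formal charges.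

Now the one change. On C1 stands either a difluoromethyl group, a carbon bearing two fluorines, or a 4-(methoxycarbonyl)phenyl group, a benzene ring with the ester group opposite the point of attachment. Everything else in the two drawings is identical. C1 is one end of the new bond: the change sits right on an atom that gains a bond.

Several questions are open. What happens to the barrier? How long is the new bond at the saddle point? What charge sits on each of its ends? Where does the step finish?

The barrier comes first. Unless something else is named, an energy here is an electronic energy at ωB97M-V/def2-TZVP on geometries from B3LYP-D3(BJ)/def2-SVP in the gas phase and a barrier is counted from the reactant at its lowest located minimum. In the calculation, going from the 4-(methoxycarbonyl)phenyl member to the difluoromethyl member raises the barrier in electronic energy above the reactant at its lowest located minimum at ωB97M-V/def2-TZVP//B3LYP-D3(BJ)/def2-SVP in the gas phase by 1.7 kcal/mol, from 10.4 kcal/mol to 12.1 kcal/mol.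

Now look at the transition state of each member. The charges are IAO charges and the bond orders are of Wiberg's kind, in the IAO basis, at B3LYP-D3(BJ)/def2-SVP. As for its place on the path, the transition state is early in both members. Measure the new bond at that point: C1-C3 at the transition state of the 4-(methoxycarbonyl)phenyl member, 2.45 Å, and that bond at the transition state of the difluoromethyl member, 2.45 Å, are about the same.

Next comes the atom that carries the changed group: the charge on C1 at the transition state of the difluoromethyl member, -0.01 e, is more negative than that at the transition state of the 4-(methoxycarbonyl)phenyl member, 0.03 e. Then we turn to the methylene end of the forming bond, where the charge on C3 at the transition state of the difluoromethyl member, -0.31 e, is more positive than that at the transition state of the 4-(methoxycarbonyl)phenyl member, -0.34 e.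

Where does the step finish? For the two products, the reaction energy in electronic energy between the reactant and the product, each at its lowest located minimum at ωB97M-V/def2-TZVP//B3LYP-D3(BJ)/def2-SVP in the gas phase for the 4-(methoxycarbonyl)phenyl member, -51.0 kcal/mol, and that for the difluoromethyl member, -50.9 kcal/mol, are about the same.

Back to the barriers once more: the barrier in electronic energy above the reactant at its lowest located minimum at B3LYP-D3(BJ)/def2-SVP in the gas phase for the 4-(methoxycarbonyl)phenyl member, 12.6 kcal/mol, is lower than that for the difluoromethyl member, 13.8 kcal/mol.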